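Notes on this step, starting at the reactant end of the path, with the two molecules still separate. The reaction as drawn: `CCC[C:5]#[N+:1][S-:7].C[C:6](C)=[CH2:8]>>CCC[C:5]1=[N:1][S:7][C:6](C)(C)[CH2:8]1`.

The step drawn here, read from left to right, is a 1,3-dipolar cycloaddition of a nitrile sulfide to an alkene.

Reading the left side: C5 carries the propyl chain and is drawn with a triple bond to N1. N1 carries the plus charge, and its other neighbour, S7, carries the minus charge. That gives a chain of three atoms, C5, N1 and S7, whose two ends are C5 and S7. In the second molecule, C6 carries two methyl groups and is double-bonded to C8, the methylene end. At this end of the path C5 and C8 share no bond, and S7 and C6 share none either.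

Reading the right side: both formal charges are gone. The drawn product holds a five-membered ring of three carbons, one nitrogen and one sulfur. Two bonds form, C5-C8 and S7-C6, so the methylene carbon ends up on C5 and the carbon with the two methyl groups ends up on sulfur. C8-C6 drops to a single bond. C5-N1 is drawn triple on the left and double on the right.

Conventions for everything from here on: barriers are counted from the complex of the two partners; unless something else is named they are given in electronic energy, in the gas phase, at B3LYP-D3(BJ)/def2-SVP. For the bonds, the charges are IAO charges and the bond orders are of Wiberg's kind, in the IAO basis.

The pairs to watch are C5 with C8 and S7 with C6. In the calculation, 3% into the stretch of the path in which the bonds change, the electronic energy at B3LYP-D3(BJ)/def2-SVP in the gas phase stands at 9.6 kcal/mol above the complex of the two partners; C5-C8 is 2.58 Å long (bond order 0.06), S7-C6 is 3.08 Å long (0.05).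

Where on the path does the transition state lie? The transition state comes at 29% of the stretch of the path in which the bonds change, and judged by how far the bond changes have come, the transition state is early.

How high is it? The computed climb is a barrier in electronic energy above the complex of the two partners at B3LYP-D3(BJ)/def2-SVP in the gas phase that comes to 14.5 kcal/mol. Beside it stands a barrier in electronic energy above the complex of the two partners at ωB97M-V/def2-TZVP//B3LYP-D3(BJ)/def2-SVP in the gas phase that comes to 18.2 kcal/mol.

Is there an intermediate between the two ends? The path runs in one stage.

Do C5-C8 and S7-C6 change together or one after the other? C5-C8 is half changed at 40% of the stretch of the path in which the bonds change, and S7-C6 is half changed at 50% of that stretch.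

Now the same two pairs again, C5 with C8 and S7 with C6. Along the computed path, 76% into the stretch of the path in which the bonds change, the electronic energy at B3LYP-D3(BJ)/def2-SVP in the gas phase stands at 12.0 kcal/mol below the complex of the two partners; C5-C8 is 1.58 Å long (bond order 0.93), S7-C6 is 2.45 Å long (0.70).

At 76% of that stretch the path is not yet at its end: the energy there lies 22.4 kcal/mol above the minimum at the product end of the path. The calculation gives a reaction energy in electronic energy between the minima at the two ends of the path at B3LYP-D3(BJ)/def2-SVP in the gas phase that comes to -34.4 kcal/mol. B3LYP-D3(BJ)/def2-SVP puts this step's reaction energy too high: on the same geometries ωB97M-V/def2-TZVP gives -42.4 kcal/mol.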